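In `[C@H]1([C@@H](C(=O)O)NC[C@@H]1[C:2](=[CH2:9])c1cccc(OC)c1)CC(O)=O.C1CCC[CH:5]C1>>c1c(cc(cc1)OC)[C:2]([C@H]1CN[C@H](C(=O)O)[C@H]1CC(O)=O)[CH2:9][CH:5]1CCCCC1`, C2 carries a methoxy-substituted aryl ring and a pyrrolidine ring, C9 is a bare methylene end joined to C2 by the double bond, and C5 is the radical carbon of the cyclohexyl radical. The pyrrolidine ring bears two carboxylic acid groups, one of them through a methylene link. The new bond C9-C5 forms, and C9-C2 becomes a single bond. The product carries its unpaired electron on C2. The drawing shows an attack of a carbon radical at the unsubstituted end of a vinyl arene.

From the structures alone, the forecaster reasoned that attack at C9 would leave the substituted C2 remote from the forming bond. It expected the aryl ring to stabilize the developing benzylic radical at C2. The forecaster judged the cyclohexyl radical to be nucleophilic and the styrene-type alkene to be a good acceptor. It reasoned that polar and stabilizing effects should both favour a low intrinsic barrier. The forecaster expected the entropy lost on joining two separated species to dominate the free energy barrier. The forecaster concluded that an exothermic step with a low barrier should have an early transition state, with C9-C5 long.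

The optimised saddle point shows C9-C5 at 2.29 Å at the saddle, beside C9-C2 measuring 1.36 Å at the transition state. The guess of 2.35 Å for C9-C5 turned out 0.06 Å too long. The structures on either side of it show a C9-C2 length of 1.33 Å at the reactant end of the path, C9-C2 at 1.50 Å at the product end and C9-C5 at 1.54 Å in the path's last minimum.

How high does the barrier lie? Counting starts at the isolated molecules, in gas-phase free energy (1 atm, 298 K, Grimme's treatment of low modes). The source of the coordinates and energies is a neural network potential, OrbMol v2. The addition of C5 to C9 has a 16.8 kcal/mol barrier. The blind forecast of 13.0 kcal/mol for the barrier lay 3.8 kcal/mol too low. The balance of the step is a reaction energy of -15.0 kcal/mol between the separated, relaxed molecules of both sides. The path was traced from a single starting conformer. The potential was built to copy ωB97M-V with def2-TZVPD. The energy of the separated reactants was raised by four tenths of a kcal/mol, a shift fitted to DFT on related steps.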